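What exactly is on the page? The step as drawn is `c1ccc(c(c1C)CNc1nc[n:5]c2c1scc2C)C.[CH3:8][Cl:9]>>c1(C)cccc(C)c1CNc1nc[n+:5]([CH3:8])c2c1scc2C.[Cl-:9]`. The substrate has a six-membered ring with two nitrogens, fused to a five-membered ring with sulfur. N5 is one of those two ring nitrogens and carries no substituent. Its neighbours are a ring carbon with one hydrogen and a fusion carbon, and beside that fusion carbon stands the ring carbon with the methyl group. C8 carries three hydrogens and Cl9. In the product N5 bears a formal positive charge and Cl9 is chloride. N5-C8 forms and C8-Cl9 breaks. The change drawn is a halide displacement at carbon by a pyridine-type nitrogen.

How high is the barrier of this step? Before that can be answered, two things have to be known: which kind of energy is meant, and what the count is measured against. The convention comes before any number: values are gas-phase electronic energy, counted from the isolated molecules, except where stated. OrbMol v2 (a neural network potential) supplied both energies and geometries.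

What does the bare electronic energy say? The calculation finds a barrier of 32.0 kcal/mol in electronic energy above the separated molecules. The path began from a single starting conformer.

What becomes of that number once vibrations are counted? In the treatment of low modes after Grimme, the entropy of each vibration lies between that of a harmonic oscillator and that of a free rotor, the softer the vibration the closer to the rotor, while zero-point energy and enthalpy stay harmonic. With that treatment the step has a barrier of 44.2 kcal/mol in free energy (298 K, 1 atm, Grimme's treatment of low modes) above the isolated molecules. Free energy in place of electronic energy raises the barrier counted from the isolated molecules by 12.2 kcal/mol.

What has to be known next is the zero. Two molecules offer two candidates: the partners apart, or the partners lying together in one minimum. How far apart are these two? Counting from the complex of both partners instead of the isolated molecules puts 2.8 kcal/mol on the electronic barrier. With the second zero this step has a barrier of 34.8 kcal/mol in electronic energy above the complex of both partners. The free energy has its own figure for that zero, a barrier of 37.4 kcal/mol in free energy above the two partners' complex. The potential was built to copy ωB97M-V with def2-TZVPD.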